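`[CH2:3]1[CH2:1][O:8][C@@H:5]([CH2:6][CH2:7]1)[C:4](=O)[NH:2]c1nc2c(OC)ccc(C)c2s1`

Every bond stays in place on both sides of this step: the benzothiazole with its methoxy and methyl groups, the amide from N2 to C4, and the oxygen ring on C5 all come through intact. We draw it once, as start and end look alike: `[CH2:3]1[CH2:1][O:8][C@@H:5]([CH2:6][CH2:7]1)[C:4](=O)[NH:2]c1nc2c(OC)ccc(C)c2s1`. The moving part is the ring C5-C6-C7-C3-C1-O8, a saturated ether closed by the bond from O8 back to C5, with the amide carbon C4 attached at C5. What happens here is a tetrahydropyran ring passing out of its chair. In the chair, C4 on C5 is axial. Both geometries and energies rest on OrbMol v2 (a neural network potential).

The forecaster began from the bare oxygen ring and took the cost of leaving its chair as the baseline. The forecaster reasoned that the carbon-oxygen bonds, shorter than carbon-carbon ones, pucker the ring a little but ease torsion around O8, placing the values a little under those of the all-carbon ring. The start was judged to carry an extra cost, as C4 met the hydrogens on C7 and C1 across the ring, though only mildly, in the mistaken belief that the neighbouring oxygen removed one gauche contact; axial C4 is in fact gauche to both C7 and C1. Moving to the twist-boat was thought to carry C4 to a pseudo-equatorial place and release that strain, taking barrier and endpoint down a little from the bare-ring values. The amide hydrogen on N2 was pictured leaning toward O8 in a weak contact that survived in both forms, with the torsion around C5-C4 adjusting and the amide following with little net change. The benzothiazole was set aside as a remote spectator, its ring nitrogen serving only to keep the amide planar. From all this the forecaster committed to a barrier a little under that of the bare ring and a twist-boat some way above the start.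

Now we put the forecast beside the calculation, walking the ring from one minimum to the other. A chair lies at the start and a twist-boat at the end. Gas-phase electronic energy is meant, counted from the first minimum, unless noted. We write down a climb of 8.1 kcal/mol in electronic energy to the saddle point and a free energy barrier of 7.8 kcal/mol at 298 K (Grimme's treatment of low modes). The path was followed from a single initial conformer. For the barrier in electronic energy the guess came to 9.6 kcal/mol, 1.5 kcal/mol too high. How deep is the ring pucker along the way? At the transition state the total pucker of the ring comes to 0.58 Å; it is 0.55 Å in the chair and 0.77 Å in the twist-boat. What does the amide do meanwhile? C4-C5 turns as well on the way. How far above the start does the path end? Counted from the start, the final form is 3.7 kcal/mol higher in electronic energy. In free energy at 298 K the end lies at 3.4 kcal/mol against the start. The forecast of 4.6 kcal/mol for end minus start in electronic energy ended up 0.9 kcal/mol too high. The potential was trained to match ωB97M-V/def2-TZVPD. We finish with the limits of this board. A chair with an axial group need not be the lower of the ring's two chairs. Other ways out of this chair, and the other chair, were not computed.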